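`c12c(c[c:4]([cH:1]c2)[CH2:3][N:5]([C:6](=[O:8])[CH2:7]C)[C@H:2]2CNCC2)cccc1`

The carbonyl carbon C6 carries O8 and an ethyl group through C7, while N5 carries a pyrrolidine ring through its ring carbon C2 and a naphthylmethyl arm through the methylene C3: `c12c(c[c:4]([cH:1]c2)[CH2:3][N:5]([C:6](=[O:8])[CH2:7]C)[C@H:2]2CNCC2)cccc1`. What happens here is a rotation about the bond from carbon to nitrogen of a tertiary amide. On the nitrogen end, C2 is a stereocentre whose ring also holds a free secondary amine, and C3 leads to C4 on the naphthalene, with the aromatic carbon C1 as a neighbour of C4. Both geometries and energies stem from a neural network potential, OrbMol v2. A few things stay open on paper. Which of the nitrogen substituents lies on the oxygen side at each end? How far does C6-N5 stretch at the top of the path, and what does N5 do there? What does the trip cost in energy, each way?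

Start with the sides. C2 and C3 trade places: C2 is on the side of O8 in the first minimum, C3 in the second minimum. The torsions trace the swap. In the first minimum the dihedral angle O8-C6-N5-C3 is about 180°, at the saddle point 67°, in the second minimum about -5°. The torsion angle O8-C6-N5-C2 reads -68° in the transition state, against about 5° in the first minimum and about -165° in the second minimum. At the transition state C2 and C3 straddle the carbonyl plane and lean toward O8.

Now the bond itself. C6-N5 is 1.44 Å at the transition state, against 1.36 Å in the first minimum and 1.37 Å in the second minimum. Its neighbours on the carbonyl carbon read as follows. C6-O8 stands at 1.21 Å in the transition structure, against 1.22 Å in the first minimum and 1.22 Å in the second minimum. At the transition state C6-C7 stands at 1.51 Å; it is 1.52 Å in the first minimum and 1.52 Å in the second minimum. Turn next to the nitrogen. The angle sum at N5 is 360° in the first minimum, about 345° in the transition structure and 358° in the second minimum.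

The motion reaches beyond the axis, on both ends. C7-C6 turns as well on the way. C3-C4 turns as well on the way. The naphthalene follows on its arm, and this torsion tracks it. The torsion angle N5-C3-C4-C1 moves from about -160° in the first minimum to -93° in the transition state and to about -110° in the second minimum. OrbMol v2 approximates ωB97M-V in def2-TZVPD.

That leaves the cost, the last question. Barriers start from the first minimum, in gas-phase electronic energy. The path climbs over a 19.5 kcal/mol barrier. One initial conformer stands behind the barrier. Counted from the start, the final form is 4.7 kcal/mol higher. The second form sits behind a barrier of 14.8 kcal/mol for the way back. Just one of the two ways over the top was followed.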